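`C[B:3](C)[C@H:8]1[CH:7]=[CH:2][CH:1]=[C:4]1Br>>C[B:3](C)[C@@H:7]1[CH:8]=[C:4](Br)[CH:1]=[CH:2]1`

`C[B:3](C)[C@H:8]1[CH:7]=[CH:2][CH:1]=[C:4]1c1c(F)c(F)c(F)c(F)c1F>>C[B:3](C)[C@@H:7]1[CH:8]=[C:4](c2c(F)c(F)c(F)c(F)c2F)[CH:1]=[CH:2]1`

Each of the two reactions drawn here, read from left to right, is a [1,5]-sigmatropic shift of a boryl group around a cyclopentadiene ring.

What stays the same in both reactions is the frame: a cyclopentadiene ring of five carbon atoms carrying a dimethylboryl group, with one saturated ring carbon and two double bonds among the other four. In the bromo member and the pentafluorophenyl member alike, boron B3, with its two methyl groups, is bonded to the saturated carbon C8, whose ring neighbours are C7 and C4. The ring double bonds are C7-C2 and C1-C4, joined through the single bond C2-C1.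

In each reaction B3-C7 forms and B3-C8 breaks, so the boryl group passes from C8 to its ring neighbour C7. In the same step, C8-C4 rises to a double bond and C2-C1 rises to a double bond; C7-C2 drops to a single bond and C1-C4 drops to a single bond.

The one group that differs stands on C4: a bromine atom in the bromo member, a pentafluorophenyl ring in the pentafluorophenyl member. Boron is bonded to C4 in no structure of either reaction. C4 is the ring neighbour of C8, the carbon that gives up boron, and C8 lies between C4 and C7, the carbon that receives it.

Each product is an isomer of its reactant, again a cyclopentadiene ring, now with C7 as the saturated carbon bearing the dimethylboryl group. The group on C4 is no longer on a neighbour of the boron-bearing carbon.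

Either member's barrier starts from the reactant at its lowest located minimum; the kind of energy and the medium stay the same throughout: electronic energy, in the gas phase; the geometries come from B3LYP-D3(BJ)/def2-SVP for both levels; gaps of 1.0 kcal/mol or less are left uncalled.

The bromo member comes to a barrier of 4.5 kcal/mol at B3LYP/def2-SVP, the pentafluorophenyl member to one of 5.7 kcal/mol: the two lie 1.2 kcal/mol apart, and the bromo member has the lower barrier.

At B3LYP-D3(BJ)/def2-SVP the barrier is 4.7 kcal/mol for the bromo member and 6.4 kcal/mol for the pentafluorophenyl member; the bromo member's is the lower by 1.7 kcal/mol.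

From B3LYP/def2-SVP to B3LYP-D3(BJ)/def2-SVP the bromo member's barrier moves by +0.2 kcal/mol and the pentafluorophenyl member's by +0.7 kcal/mol; the gap, the pentafluorophenyl member's barrier less the bromo member's, goes from +1.2 kcal/mol to +1.7 kcal/mol: a move of 0.5 kcal/mol.

Over 71 counted pairs, made of 53 reactions of this class, a gap moves by 0.3 kcal/mol in the median where a barrier moves by 0.5 kcal/mol (sizes alone), and by 0.7 kcal/mol or less in eight pairs of ten; the order that is called at B3LYP/def2-SVP, in 38 pairs, stands at B3LYP-D3(BJ)/def2-SVP in 35, is turned round in none and is too close to call in 3; this pair is one of those counted.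

Where a further pair of the class comes in, the estimate of the gap at B3LYP-D3(BJ)/def2-SVP is the gap at B3LYP/def2-SVP, to within 0.7 kcal/mol in eight cases of ten; a single barrier moves further, though by less than twice as much: 0.5 kcal/mol in the median against 0.3 kcal/mol; these numbers are on the change of level alone, not on how true either level is.

The gap of this pair moves by 0.5 kcal/mol, which lies within the 0.7 kcal/mol that covers eight cases of ten; and the order stands: the lower barrier is the bromo member's at B3LYP/def2-SVP and at B3LYP-D3(BJ)/def2-SVP.

How often such an estimate holds was counted on some computed cases of the class; for further cases it may hold less often.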